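How high is the barrier when this amine closes a ring on its own bromide, and how close did a forecast from the structures alone come?

Take the forecaster's seat for a moment. The forecaster saw the drawn structures, the two bonds that change and what was asked; it saw no number of the calculation. Here is the same drawing for you: `C[C@]12[C@@H]([C@]([C@@H](CC1)O)(C)C[N:7](Cc1cc3CC=Nc3cc1)CCC[CH2:5][Br:3])CCC([C@H]2/C=C/C1=CCOC1=O)=C>>C1(=CCOC1=O)/C=C/[C@H]1[C@]2([C@H](CCC1=C)[C@@]([C@H](O)CC2)(C[N+:7]1(Cc2ccc3c(CC=N3)c2)[CH2:5]CCC1)C)C.[Br-:3]`

The drawing shows a displacement of bromide by an amine of the same chain, which closes a ring. In the reactant, N7 carries a chain of four carbons that ends at C5, and C5 bears Br3. N7 also carries two further carbon substituents. N7-C5 forms and C5-Br3 breaks. The main product is a cation with a new five-membered ring that holds a positively charged nitrogen, and bromide is the second product.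

Now follow the reasoning from those structures. The forecaster reasoned that charge separates in this step, and that this separation would be costly in the gas phase and would push the barrier up. The forecaster argued that bromide is a good leaving group and that the five-membered closure should cost little, which should bring the barrier down. Against this, the forecaster expected the tether to prevent a collinear attack on C5. The forecaster concluded with one figure for the barrier. The forecaster pictured a product-like transition state, since charge separation should be costly until the bromide has moved off. It judged that C5-Br3 should be strongly stretched there and that N7-C5 should be fairly short.

Now to the calculation, and first to the height of the step.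

Both energies and geometries come from a neural network potential, OrbMol v2.

Barriers start from the starting minimum, in gas-phase free energy (298 K and 1 atm, Grimme's treatment of low modes).

The calculation gives a barrier of 28.5 kcal/mol. The blind forecast of 23.0 kcal/mol for the barrier was 5.5 kcal/mol too low. For the overall balance of the step, the computed value is a reaction energy of 3.3 kcal/mol between the two end minima, the products staying together as an ion pair. A single initial conformer lies behind the barrier.

Next, the two bonds themselves. Bond orders are Wiberg's, computed with GFN2-xTB. The saddle point carries an N7-C5 bond order of 0.30 at the saddle point and a C5-Br3 bond order of 0.58. By these bond orders, the transition state lies earlier than the product-like one that the forecaster pictured.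

Now the lengths, one bond at a time. The optimised reactant has C5-Br3 of length 1.96 Å at the path's start, and the saddle point has a C5-Br3 length of 2.44 Å in the transition state. The forecast of 2.55 Å for C5-Br3 turned out 0.11 Å too long. For the other bond, the optimised product has N7-C5 of length 1.51 Å in the path's last minimum, and the saddle point has N7-C5 of length 2.09 Å at the saddle point. The forecast of 2.08 Å for N7-C5 came out 0.01 Å too short. The potential mimics ωB97M-V with def2-TZVPD. The reaction energy is uphill only because nothing solvates the ions in the gas phase: in a polar solvent such a ring closure runs downhill, to the ammonium salt.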